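`CCO[C:7](=[CH2:3])[CH2:5][S@@:9](C)=[O:8]`

An ethoxy group sits on C7, the inner carbon of an alkene whose methylene end is C3, and C7 also carries the methylene carbon C5, which is joined to sulfur S9, the atom that bears a methyl group and the oxygen O8: `CCO[C:7](=[CH2:3])[CH2:5][S@@:9](C)=[O:8]>>CCO[C:7]([CH2:3][O:8][S:9]C)=[CH2:5]`. As drawn, from left to right, this step is a [2,3]-sigmatropic rearrangement of an allylic sulfoxide or selenoxide (the Mislow-Evans type). The product is a sulfenate ester, in which O8 links C3 to S9 and C5 is the methylene end of the alkene. The new bond C3-O8 forms, and C5-S9 breaks. C7-C5 rises to a double bond, C3-C7 drops to a single bond, and S9-O8 drops to a single bond. S9 is a stereocentre in the reactant and none in the product. At the saddle point C3, C7, C5, S9 and O8 form a ring of five atoms. The geometries are those optimised in the gas phase, and a solvent model enters by single-point energies on them; the barriers told here are electronic energies, all at B3LYP-D3(BJ)/def2-SVP; barriers are heights above the reactant at its lowest located minimum. For this step a barrier of 17.0 kcal/mol in the gas phase stands beside one of 19.0 kcal/mol in a conductor-like polarizable continuum model of toluene: the change of medium shifts the barrier by +2.0 kcal/mol. In the class as counted, 157 steps, the same change of medium shifts the barrier by +1.5 kcal/mol in the median, and by +1.0 kcal/mol to +1.8 kcal/mol in eight of ten; this step, itself counted, lies above that span. Should a further step of the class come up, the barrier in the conductor-like model of toluene is estimated as the one in the gas phase plus 1.5 kcal/mol; the margin on that is 0.5 kcal/mol, the span's greatest distance from the median; such a margin leaves the continuum model's own error aside. On the present step 17.0 kcal/mol plus 1.5 kcal/mol comes out at 18.5 kcal/mol; the barrier computed in the conductor-like model of toluene is 19.0 kcal/mol; the two lie 0.5 kcal/mol apart, inside the margin; without the 1.5 kcal/mol of the rule the gap is 2.0 kcal/mol; a step past the span's end nearer the median may still be inside the margin, which goes by the longer side. With the geometries unchanged, a better level, ωB97M-V/def2-TZVP, gives this step a gas-phase barrier of 32.8 kcal/mol.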